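The bonds to be made and broken in `C[CH2:4][CH2:2][Se@:6](C)=[O:1]>>C[CH:4]=[CH2:2].C[Se:6][OH:1]` are three: H4-O1 forms, while H4-C4 and C2-Se6 break. The step drawn here, read from left to right, is a selenoxide syn elimination. On the left stands one molecule, `C[CH2:4][CH2:2][Se@:6](C)=[O:1]`, a selenoxide with a methyl group and a propyl chain on selenium Se6, which is drawn as a stereocentre. On the right stand two molecules: propene, `[CH2:2]=[CH:4]C`, and methaneselenenic acid, `C[Se:6][OH:1]`. In the reactant, the propyl chain is bonded to Se6 through the methylene carbon C2. The adjacent chain carbon C4 bears H4 and a methyl group, the third carbon of the chain. O1 is drawn doubly bonded to Se6 and carries no hydrogen. On the product side, O1 bears the former H4 and is drawn singly bonded to Se6, as the hydroxyl group of the acid. C4-C2 rises to a double bond, the alkene unit of propene. Se6 is drawn with two bonds in the product and is no stereocentre there. Throughout this class one molecule becomes two; both reaction energies are taken between the separate, relaxed molecules of the two sides, the reactant side's energy being taken off the product side's; the geometries, the harmonic frequencies and the energies all come from one level, B3LYP-D3(BJ)/def2-SVP in the gas phase; free energies are for ideal gases at 298.15 K, each species at 1 atm. A correction of -14.2 kcal/mol leads from this step's reaction energy of 1.2 kcal/mol in electronic energy to -13.0 kcal/mol in free energy. By itself the entropy term is -12.3 kcal/mol: each of the two products has translation and rotation of its own, where the one reactant had a single share; the rest of the correction, -1.9 kcal/mol, is zero-point energy and thermal enthalpy. Over 8,144 computed steps of every class in which one molecule becomes two (up to 24 non-hydrogen atoms), the corrections have their median at -15.1 kcal/mol; -17.1 kcal/mol to -13.3 kcal/mol holds four in five; where no class is known, take 15.1 kcal/mol off the electronic reaction energy and keep a margin of 2.0 kcal/mol. That margin comes from the steps counted, most of which lose a small molecule, and does not hold for every class: many steps that split a molecule take off about 18 kcal/mol. In this one class 106 steps are counted: median correction -15.1 kcal/mol, four fifths of them between -16.4 kcal/mol and -14.1 kcal/mol; the step told here stands inside that range. The reaction energy in free energy of a further step of this class is estimated by its electronic reaction energy less 15.1 kcal/mol, the margin being 1.3 kcal/mol, as far as that range reaches from the median; the two margins come from how far the corrections scatter; the error of the level itself is in neither. On this step the coarser rule gives -13.9 kcal/mol against -13.0 kcal/mol computed: 0.9 kcal/mol apart, inside the coarser rule's margin of 2.0 kcal/mol. The class's rule on this step: 1.2 kcal/mol less 15.1 kcal/mol gives -13.9 kcal/mol, 0.9 kcal/mol from the computed -13.0 kcal/mol, inside the class's margin of 1.3 kcal/mol; of the two rules neither lands nearer.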